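As drawn, the diene `[CH2:7]=[CH:8]/[CH:4]=[CH:3]/C1CC1` carries a cyclopropyl group on C3, while its other end, C7, is an unsubstituted methylene. In the partner `O=C/[CH:6]=[CH:2]/Cl` the aldehyde group sits on C6 and the chlorine on C2. Two bonds form, C7-C6 and C3-C2, and the reacting atoms make up a ring of six atoms at the transition state, which is endo and has the aldehyde carbonyl group s-cis to the C6-C2 double bond. In the product `O=C[C@@H:6]1[CH2:7][CH:8]=[CH:4][C@H:3](C2CC2)[C@H:2]1Cl` C8-C4 rises to a double bond, while C7-C8, C4-C3 and C6-C2 drop to single bonds.

The forecaster reasoned that the cyclopropyl group would feed electron density into the diene and that the aldehyde would make the partner a better acceptor. It thought that the chlorine would neither help nor hurt. For such a pair the forecaster expected a barrier typical of activated cycloadditions. The reaction energy should be strongly negative, the forecaster argued, since two sigma bonds would be bought with two pi bonds.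

A convention is needed at this point: the level is ωB97M-V/def2-TZVP//B3LYP-D3(BJ)/def2-SVP in the gas phase and the energies are given in electronic energy, unless something else is named; a barrier is counted from the separated molecules. For the endo saddle point the calculation gives a barrier of 17.3 kcal/mol in electronic energy above the separated molecules at ωB97M-V/def2-TZVP//B3LYP-D3(BJ)/def2-SVP in the gas phase. On the height of the saddle point, the blind forecast of 17.0 kcal/mol for the barrier in electronic energy above the separated molecules at ωB97M-V/def2-TZVP//B3LYP-D3(BJ)/def2-SVP in the gas phase was 0.3 kcal/mol too low, which counts as a hit. The product side comes with a reaction energy in electronic energy between the separate, relaxed molecules of the two sides at ωB97M-V/def2-TZVP//B3LYP-D3(BJ)/def2-SVP in the gas phase that comes to -44.1 kcal/mol. The blind forecast of -35.0 kcal/mol for the reaction energy in electronic energy between the separate, relaxed molecules of the two sides at ωB97M-V/def2-TZVP//B3LYP-D3(BJ)/def2-SVP in the gas phase was 9.1 kcal/mol too high.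

The same saddle point can be quoted in other kinds of energy. Zero-point energy is the vibrational energy that a molecule keeps even in its lowest vibrational state. Including it leads to a barrier of 19.4 kcal/mol in electronic energy with zero-point energy above the separated molecules at ωB97M-V/def2-TZVP//B3LYP-D3(BJ)/def2-SVP in the gas phase. The thermal terms then yield a barrier of 18.4 kcal/mol in enthalpy above the separated molecules at ωB97M-V/def2-TZVP//B3LYP-D3(BJ)/def2-SVP in the gas phase. The next kind is a barrier of 33.2 kcal/mol in free energy (harmonic, 1 atm) above the separated molecules at ωB97M-V/def2-TZVP//B3LYP-D3(BJ)/def2-SVP in the gas phase. With the other treatment of the low modes the result is a barrier of 33.7 kcal/mol in free energy (low modes after Grimme, 1 atm) above the separated molecules at ωB97M-V/def2-TZVP//B3LYP-D3(BJ)/def2-SVP in the gas phase. A change of standard state leaves a barrier of 31.3 kcal/mol in free energy (harmonic, 1 M) above the separated molecules at ωB97M-V/def2-TZVP//B3LYP-D3(BJ)/def2-SVP in the gas phase.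

The level of theory is a further choice: on the geometries optimised at B3LYP-D3(BJ)/def2-SVP, the saddle point's and those of the minima on both sides, the barrier in electronic energy above the separated molecules in the gas phase comes to 10.7 kcal/mol at B3LYP-D3(BJ)/def2-SVP, 16.0 kcal/mol at B3LYP-D3(BJ)/def2-TZVP, 13.8 kcal/mol at M06-2X/6-311+G(d,p), 16.6 kcal/mol at M06-2X/def2-TZVP and 17.3 kcal/mol at ωB97M-V/def2-TZVP. Against the geometry's own level, in electronic energy in the gas phase, the change from B3LYP-D3(BJ)/def2-SVP to B3LYP-D3(BJ)/def2-TZVP//B3LYP-D3(BJ)/def2-SVP raises the barrier, counted from the separated molecules, by 5.2 kcal/mol. With another functional, in electronic energy in the gas phase, the change from B3LYP-D3(BJ)/def2-SVP to M06-2X/def2-TZVP//B3LYP-D3(BJ)/def2-SVP raises the barrier, counted from the separated molecules, by 5.9 kcal/mol.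

The medium comes last. For toluene, going from the gas phase to the SMD (solvation model based on density) continuum model of toluene at B3LYP-D3(BJ)/def2-SVP, in electronic energy, raises the barrier, counted from the separated molecules, by 1.6 kcal/mol. For acetonitrile, going from the gas phase to the SMD (solvation model based on density) continuum model of acetonitrile at B3LYP-D3(BJ)/def2-SVP, in electronic energy, raises the barrier, counted from the separated molecules, by 2.0 kcal/mol.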